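`O=C(Oc1ccc(Cl)c(Cl)c1)c1cccc([CH:1]=[O:3])n1.[RuH:4]1<-2<-3<-4<-5<-6(<-[cH]7[c]6(C(C)C)[cH]2[cH]5[c]3([cH]74)C)<-[NH2:5]CC[N]1S(=O)(=O)C`

Hydride H4 and the amine nitrogen N5, with its H5, sit on Ru4, and the partner is a pyridine aldehyde that carries a dichlorophenyl ester: `O=C(Oc1ccc(Cl)c(Cl)c1)c1cccc([CH:1]=[O:3])n1.[RuH:4]1<-2<-3<-4<-5<-6(<-[cH]7[c]6(C(C)C)[cH]2[cH]5[c]3([cH]74)C)<-[NH2:5]CC[N]1S(=O)(=O)C>>O=C(Oc1ccc(Cl)c(Cl)c1)c1cccc([CH2:1][OH:3])n1.[Ru:4]<-1<-2<-3<-4<-56(<-[c]7([cH]1[cH]2[c]3(C)[cH]4[cH]75)C(C)C)[NH:5]CC[N]6S(=O)(C)=O`. An arrow shows a ligand atom that lends electrons to the metal, and neighbouring carbons with arrows are held side-on as one unit. In the starting complex Ru4 bears cymene and a mesylated ethylenediamine. The diamine closes a chelate ring on Ru4 through N5 and the sulfonamide nitrogen. On the partner, the pyridine nitrogen lies between the carbons that bear the aldehyde and the ester. The step is the reduction of a carbonyl group by a ruthenium hydride and the amine bound beside it. As drawn, C1-H4 and O3-H5 form, and Ru4-H4 and N5-H5 break. Both geometries and energies stem from the neural network potential OrbMol v2. The two molecules form one complex at the start and at the end.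

The forecaster saw the drawing, the kind of step, the method and a note on the starting form, and no number. The forecaster judged the hydride electron-rich, fed by the arene ring and the sulfonamide nitrogen, although it reasoned that the mesyl group tempered this somewhat. It also took the proton on N5 for acidic, with the mesyl group drawing density through the chelate. It expected H4 to move to C1 while H5 moved to O3, in one concerted outer-sphere motion. It reasoned that the aldehyde was a strong, unhindered acceptor on an electron-poor pyridine ring, further activated by the pull of the dichlorophenyl ester, and that the hydride would lead with the proton lagging. It took the starting minimum for a hydrogen-bonded encounter complex, perhaps helped by arene contacts, and judged that this raised the barrier slightly while leaving it low. It expected a modestly favourable reaction energy, with the gain from forming the alcohol outweighing what the metal lost in becoming the amido species. From an activated acceptor and a downhill step it reasoned its way to an early saddle point, with H4 still far from C1 and Ru4-H4 stretched only a little.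

OrbMol v2 was fitted to ωB97M-V/def2-TZVPD; a small network trained at that level on similar steps corrected its electronic energies. Zero-point energy is missing from the electronic energies, and a hydrogen moves in this step. Gas-phase electronic energy is meant, counted from the first minimum. The step passes through a saddle point 11.1 kcal/mol above the start. A single conformer and arrangement of the partners was followed, and a lower one may exist. The forecast of 7.0 kcal/mol for the barrier came out 4.1 kcal/mol too low. The step ends 3.1 kcal/mol below its start. That leaves 14.2 kcal/mol for the reverse step. On the end minus the start the forecaster named -7.0 kcal/mol, which is 3.9 kcal/mol too low.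

The hydride still bridges metal and carbon at the transition state, nearer to carbon, while the proton is on the move. At the top of the barrier C1-H4 is 1.20 Å, and at the top of the barrier Ru4-H4 is 1.90 Å. For C1-H4 in the transition state the forecast stood at 1.65 Å, 0.45 Å too long, and for Ru4-H4 at the saddle point the forecast was 1.71 Å, 0.19 Å too short. O3-H5 is 1.31 Å at the top of the barrier, and at the top of the barrier N5-H5 measures 1.19 Å. At the top of the barrier O3-C1 reads 1.33 Å, and Ru4-N5 is 2.09 Å at the top of the barrier. The angle Ru4-H4-C1 measures 150° at the top of the barrier, and the angle N5-H5-O3 is 167° at the top of the barrier. A stop on the way, at an ion pair in which only the hydride has moved, is not ruled out by this method, and it would mean a second saddle point. No bond lengths are given for the start and the end, as too few were checked.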